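`C[CH:1]=[N+:4]=[N-:6].C/[N:2]=[CH:3]/CCC#N`

We begin with the ring of five atoms in which the bonds change, C1, N4, N6, N2 and C3, and we write the reaction as drawn beneath it: `C[CH:1]=[N+:4]=[N-:6].C/[N:2]=[CH:3]/CCC#N>>C[C@@H:1]1[N:4]=[N:6][N:2](C)[C@H:3]1CCC#N`. On the left stands the diazo compound, with a methyl group on C1 and the chain of N4 and N6. Beside it stands the imine, with a methyl group on N2 and a cyanoethyl group on C3. As drawn, from left to right, this step is a 1,3-dipolar cycloaddition of a diazo compound to an imine. Two bonds form, C1-C3 and N6-N2. In the same step C1-N4 drops to a single bond and C3-N2 drops to a single bond.

Now the questions for the board. How high does this saddle point stand? Of which energy do we speak, and from which zero do we count? One saddle point carries several barriers, all correct, and we take them in turn.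

We settle our convention in the corner of the board: barriers are counted from the separated molecules; unless something else is named they are given in electronic energy, in the gas phase, at ωB97M-V/def2-TZVP//B3LYP-D3(BJ)/def2-SVP. For the bare electronic energy, the calculation gives a barrier of 16.5 kcal/mol in electronic energy above the separated molecules at ωB97M-V/def2-TZVP//B3LYP-D3(BJ)/def2-SVP in the gas phase. Zero-point energy is the next term on the board, and with it the saddle point carries a barrier of 18.1 kcal/mol in electronic energy with zero-point energy above the separated molecules at ωB97M-V/def2-TZVP//B3LYP-D3(BJ)/def2-SVP in the gas phase. For the enthalpy we write a barrier of 17.3 kcal/mol in enthalpy above the separated molecules at ωB97M-V/def2-TZVP//B3LYP-D3(BJ)/def2-SVP in the gas phase.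

The free energy of activation is the difference in Gibbs free energy between the saddle point and the reactants, at a given temperature and standard state.

The harmonic treatment in the calculation yields a barrier of 30.9 kcal/mol in free energy (harmonic, 1 atm) above the separated molecules at ωB97M-V/def2-TZVP//B3LYP-D3(BJ)/def2-SVP in the gas phase. Next we treat the low modes after Grimme, which brings us to a barrier of 31.4 kcal/mol in free energy (low modes after Grimme, 1 atm) above the separated molecules at ωB97M-V/def2-TZVP//B3LYP-D3(BJ)/def2-SVP in the gas phase. Changing the standard state gives a barrier of 29.0 kcal/mol in free energy (harmonic, 1 M) above the separated molecules at ωB97M-V/def2-TZVP//B3LYP-D3(BJ)/def2-SVP in the gas phase, and beside it a barrier of 29.5 kcal/mol in free energy (low modes after Grimme, 1 M) above the separated molecules at ωB97M-V/def2-TZVP//B3LYP-D3(BJ)/def2-SVP in the gas phase.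

From where else can we count? We move the zero to the complex that the two partners form, which places the saddle point at a barrier of 19.5 kcal/mol in electronic energy above the complex of the two partners at ωB97M-V/def2-TZVP//B3LYP-D3(BJ)/def2-SVP in the gas phase. The same saddle point also carries a barrier of 22.7 kcal/mol in free energy (low modes after Grimme, 1 atm) above the complex of the two partners at ωB97M-V/def2-TZVP//B3LYP-D3(BJ)/def2-SVP in the gas phase.

How far apart do the two zeros lie? Counted from the complex of the two partners the barrier in electronic energy at B3LYP-D3(BJ)/def2-SVP in the gas phase is 4.4 kcal/mol higher than counted from the separated molecules. Keep basis-set superposition in mind: with a double-zeta basis, partners that sit close use each other's basis functions, so the complex and the saddle point both come out a few kcal/mol too low relative to the separated molecules.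

Where does the step lead? The path ends at the ring `C[C@@H:1]1[N:4]=[N:6][N:2](C)[C@H:3]1CCC#N`, with C1-C3 and N6-N2 in place.

We note a reaction energy in electronic energy between the minima at the two ends of the path at B3LYP-D3(BJ)/def2-SVP in the gas phase that comes to -22.4 kcal/mol.

We also note a reaction energy in electronic energy between the minima at the two ends of the path at ωB97M-V/def2-TZVP//B3LYP-D3(BJ)/def2-SVP in the gas phase that comes to -27.2 kcal/mol.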